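`O=[C:7]1[N:2]=[C:1](O)N[CH2:6]1`

A carbonyl oxygen sits on C7 and a hydroxyl group on C1 in the step `O=[C:7]1[N:2]=[C:1](O)N[CH2:6]1>>O=[C:7]=[N:2][C@:1]1(O)N[CH2:6]1`, and N2 stands between these two carbons. Its class: steps of two public data sets, computed anew, in which bonds between the same elements form, break and change their order in the same pattern.

The reactant, `O=[C:7]1[CH2:6]N[C:1](O)=[N:2]1`, is a neutral ring of five atoms: C7, N2, C1, an unlabelled nitrogen and C6. C1 carries the hydroxyl group, is doubly bonded to N2 and is singly bonded to the unlabelled ring nitrogen, which bears one hydrogen. N2 bears no hydrogen and is singly bonded to C7. C7 is the carbonyl carbon, and its other ring neighbour is C6, a methylene carbon. C6 is bonded to the unlabelled nitrogen as well, so C1 and C6 are linked through that nitrogen and share no bond in the reactant. One molecule gives one molecule, and the step is an isomerisation.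

Four bonds change. C6-C7 breaks, which opens the ring of five atoms at the carbon next to the carbonyl group. C6-C1 forms, so the methylene carbon is bonded to C1 in place of C7. C7-N2 rises to a double bond. C1-N2 drops to a single bond. The hydroxyl group on C1 and the oxygen on C7 stay where they are drawn. At the saddle point the reacting atoms C1, N2, C7 and C6 form a ring of four atoms.

The product, `O=[C:7]=[N:2][C@@:1]1(O)[CH2:6]N1`, has a new ring of three atoms, made up of C1, C6 and the unlabelled nitrogen. C7 now stands doubly bonded to both its oxygen and N2, an isocyanate group, and C1 bears that group through N2 beside its hydroxyl group, as a stereocentre in the drawing.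

Gas phase, electronic energies, barriers from the minimum at the reactant end of the path; the geometries come from B3LYP-D3(BJ)/def2-SVP. The barrier of this step: 79.5 kcal/mol at M06-2X/def2-TZVP; 79.8 kcal/mol at ωB97M-V/def2-TZVP; the move, +0.3 kcal/mol. Over 135 steps of the class, computed alike, that change has a median of +0.7 kcal/mol; its middle eight tenths run from -1.7 kcal/mol to +2.5 kcal/mol: this step lies inside that span. In eight of ten or more of these steps the class's median, added to the barrier at M06-2X/def2-TZVP, gave the barrier at ωB97M-V/def2-TZVP to within 2.4 kcal/mol: on a next step of the class computed alike allow for that much. For this step the sum is 80.2 kcal/mol and the barrier at ωB97M-V/def2-TZVP 79.8 kcal/mol: 0.4 kcal/mol apart, within the allowance; taken as it is, the barrier at M06-2X/def2-TZVP misses that at ωB97M-V/def2-TZVP by 0.3 kcal/mol; this step is one of the 135 steps counted.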